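The reaction is drawn as `COC(=O)O[C:6]1=[CH:5][CH:7]=[CH:8][C@:9]1(C)[C:2](=O)OC>>COC(=O)O[C:6]1=[C:9](C)[C@@H:8]([C:2](=O)OC)[CH:7]=[CH:5]1`. The five-membered ring of the reactant has one saturated atom, C9, and that carbon carries a methyl group and the ester group, whose carbonyl carbon is C2. Its neighbour C8 bears one hydrogen and stands in a double bond to C7. On the other side of C9 stands C6, which carries the carbonate oxygen and is double-bonded to C5. In the product the ester group sits on C8, and the methyl group sits on C9, now a ring carbon of a double bond. C2-C9 breaks and C2-C8 forms. C9-C6 rises to a double bond and C7-C5 rises to a double bond. C8-C7 drops to a single bond and C5-C6 drops to a single bond.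

As drawn, from left to right, this step is a [1,5]-sigmatropic shift of an acyl group around a cyclopentadiene ring.

From the structures one would expect a carbonyl-bearing group to be a good migrant. The forecaster reasoned that its pi system would accept electron density during the shift and bring the barrier well below that of a plain alkyl group. The carbonate oxygen on C6 was expected to donate into the diene and to stabilise the ring modestly. The forecaster reasoned that a methyl group on a more highly substituted double bond would favour the product. It expected the step to run mildly downhill.

The level is ωB97M-V/def2-TZVP//B3LYP-D3(BJ)/def2-SVP in the gas phase and the energies are given in electronic energy, unless something else is named; a barrier is counted from the reactant at its lowest located minimum. The calculation arrives at a 31.6 kcal/mol barrier in electronic energy above the reactant at its lowest located minimum at ωB97M-V/def2-TZVP//B3LYP-D3(BJ)/def2-SVP in the gas phase. The blind forecast of 27.0 kcal/mol for the barrier in electronic energy above the reactant at its lowest located minimum at ωB97M-V/def2-TZVP//B3LYP-D3(BJ)/def2-SVP in the gas phase lies 4.6 kcal/mol under the calculated value.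

Adding zero-point energy leaves a 30.1 kcal/mol barrier in electronic energy with zero-point energy above the reactant at its lowest located minimum at ωB97M-V/def2-TZVP//B3LYP-D3(BJ)/def2-SVP in the gas phase. The enthalpy of activation is the enthalpy difference between saddle point and reactant: the electronic energy difference with zero-point and thermal energy added, plus the pressure-volume term. For this quantity the saddle point stands at a 30.0 kcal/mol barrier in enthalpy above the reactant at its lowest located minimum at ωB97M-V/def2-TZVP//B3LYP-D3(BJ)/def2-SVP in the gas phase. Going from electronic energy to free energy (harmonic, 1 atm) at B3LYP-D3(BJ)/def2-SVP in the gas phase moves the barrier, counted from the reactant at its lowest located minimum, by 0.9 kcal/mol, which counts as about the same. The free-energy value itself is a 30.8 kcal/mol barrier in free energy (harmonic, 1 atm) above the reactant at its lowest located minimum at ωB97M-V/def2-TZVP//B3LYP-D3(BJ)/def2-SVP in the gas phase. Treating the low modes differently yields a 30.4 kcal/mol barrier in free energy (low modes after Grimme, 1 atm) above the reactant at its lowest located minimum at ωB97M-V/def2-TZVP//B3LYP-D3(BJ)/def2-SVP in the gas phase. The other standard state brings a 30.8 kcal/mol barrier in free energy (harmonic, 1 M) above the reactant at its lowest located minimum at ωB97M-V/def2-TZVP//B3LYP-D3(BJ)/def2-SVP in the gas phase and a 30.4 kcal/mol barrier in free energy (low modes after Grimme, 1 M) above the reactant at its lowest located minimum at ωB97M-V/def2-TZVP//B3LYP-D3(BJ)/def2-SVP in the gas phase.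

The path ends in a reaction energy in electronic energy between the minima at the two ends of the path at ωB97M-V/def2-TZVP//B3LYP-D3(BJ)/def2-SVP in the gas phase that comes to -3.1 kcal/mol. The same minima show a reaction energy in electronic energy between the minima at the two ends of the path at B3LYP-D3(BJ)/def2-SVP in the gas phase that comes to -2.4 kcal/mol. The two molecules apart show a reaction energy in electronic energy between the separate, relaxed molecules of the two sides at ωB97M-V/def2-TZVP//B3LYP-D3(BJ)/def2-SVP in the gas phase that comes to -2.9 kcal/mol. The blind forecast of -4.0 kcal/mol for the reaction energy in electronic energy between the separate, relaxed molecules of the two sides at ωB97M-V/def2-TZVP//B3LYP-D3(BJ)/def2-SVP in the gas phase lies 1.1 kcal/mol under the calculated value and counts as a hit.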